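Start with what sits where. In `C/[N:4]=[N+:3](\C)[N-:8]C(=O)C(F)(F)F` the chain runs N4, N3, N8: N4 carries a methyl group and is double-bonded to N3, N3 carries the second methyl group and the formal plus charge, and N8 carries the formal minus charge and the trifluoroacetyl group. The carbonyl carbon of that group is attached directly to N8, and its three fluorines sit on the next carbon along. The other partner, `FC(F)[C:5]#[CH:2]`, is a terminal alkyne: C2 bears a hydrogen, C5 bears the difluoromethyl group, and the two are joined by a triple bond.

Which atoms meet? The chain offers its two ends, N4 and N8, with N3 between them, and the alkyne offers C2 and C5. The product as drawn is `C[N:4]1[N:3](C)[N:8](C(=O)C(F)(F)F)[C:5](C(F)F)=[CH:2]1`. Reading it off, N4 is bonded to C2 and N8 to C5. So the methyl-bearing end of the chain takes the hydrogen-bearing carbon, and the acyl-bearing end takes the carbon with the difluoromethyl group. Two bonds form in this step, N4-C2 and N8-C5. N4-N3 drops to a single bond, and C2-C5 drops to a double bond. The drawn product has a ring of five atoms, N4, N3, N8, C5 and C2, and it carries no formal charges. Both methyl groups end up on adjacent ring nitrogens, N4 and N3, and C2 keeps its hydrogen as a ring carbon. At the saddle point the reacting atoms form a ring of five atoms.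

No structure was relaxed in a solvent: each number there rests on single points at the gas-phase geometries and is set against the gas phase; energies are electronic, at B3LYP-D3(BJ)/def2-SVP, the barrier counted from the complex of the two partners; 0.5 kcal/mol or less counts as about the same. For this step the calculation gives a barrier of 12.6 kcal/mol in the gas phase. In the conductor-like model acetonitrile raises the barrier by 0.9 kcal/mol and toluene raises it by 0.5 kcal/mol: the second counts as about the same as in the gas phase. In SMD acetonitrile raises the barrier by 0.7 kcal/mol and toluene raises it by 0.2 kcal/mol: the second counts as about the same as in the gas phase. Which of the two continuum models is used, the conductor-like one or SMD, moves the barrier by no more than 0.5 kcal/mol for either solvent. N8 keeps its trifluoroacetyl group and C5 its difluoromethyl group throughout the step, as drawn. By charge is meant the IAO charge. The labelled atoms are N3, N4 and N8 of the nitrogen chain and C2 and C5 of the alkyne; at them N4-C2 and N8-C5 form, N4-N3 drops to a single bond and C2-C5 drops to a double bond. At the transition state the labelled atoms bear 0.24 e less charge, signs aside, than at the reactant end of the path. In every 100 steps computed alike whose labelled atoms bear over 0.10 e less charge, signs aside, at the transition state, acetonitrile in the conductor-like model lowers the barrier in 31, raises it in 33 and leaves it about the same in 36: this step belongs to the 33 with the higher barrier; in SMD acetonitrile raises this step's barrier.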